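A: Read the structure as drawn, `CO[C:1](=[CH2:3])[O:9][CH2:5]/[CH:2]=[CH:4]/C#N`. C1 carries a methoxy group, the methylene end C3 and O9. O9 is tied to the methylene C5, then come C2 and C4, and C4 bears the cyano group.

B: Which bonds have to change to reach `CO[C:1]([CH2:3][C@H:4](C#N)[CH:2]=[CH2:5])=[O:9]`?

A: C3-C4 forms and O9-C5 breaks. C1-O9 rises to a double bond and C5-C2 rises to a double bond. C3-C1 drops to a single bond and C2-C4 drops to a single bond. The reacting atoms form a ring of six atoms at the transition state, a chair.

B: What would one expect for the height, from the structures alone?

A: The forecaster reasoned that the methoxy group should make C3 electron-rich and, mistakenly, that the cyano group should make C4 electron-poor, when the electron-poor end of that alkene is really the far carbon, C2. On that mistaken premise, it reasoned that joining such a pair would polarise and stabilise the transition state. The methoxy group was also expected to steady positive character at C1. The barrier should then lie under that of an unsubstituted allyl vinyl ether.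

B: And the reaction energy?

A: The forecaster argued that gaining an ester carbonyl should release much energy. It thought that losing the conjugation of the cyano group with the alkene would take some of that back.

B: Fix the convention, please.

A: Throughout, barriers are counted from the reactant at its lowest located minimum; unless something else is named they are given in electronic energy, in the gas phase, at ωB97M-V/def2-TZVP//B3LYP-D3(BJ)/def2-SVP. The saddle point stands as a 27.0 kcal/mol barrier in electronic energy above the reactant at its lowest located minimum at ωB97M-V/def2-TZVP//B3LYP-D3(BJ)/def2-SVP in the gas phase.

B: Against the blind number?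

A: The blind forecast of 23.0 kcal/mol for the barrier in electronic energy above the reactant at its lowest located minimum at ωB97M-V/def2-TZVP//B3LYP-D3(BJ)/def2-SVP in the gas phase lies 4.0 kcal/mol under the calculated value. Across the whole step, the blind forecast of -22.0 kcal/mol for the reaction energy in electronic energy between the separate, relaxed molecules of the two sides at ωB97M-V/def2-TZVP//B3LYP-D3(BJ)/def2-SVP in the gas phase lies 11.2 kcal/mol over the calculated value.

B: Now the kinds of energy. What is zero-point energy?

A: It is the vibrational energy that a molecule keeps even in its lowest vibrational state. With it included, the calculation gives a 25.5 kcal/mol barrier in electronic energy with zero-point energy above the reactant at its lowest located minimum at ωB97M-V/def2-TZVP//B3LYP-D3(BJ)/def2-SVP in the gas phase.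

B: And the thermal terms on top?

A: The next entry is a 25.3 kcal/mol barrier in enthalpy above the reactant at its lowest located minimum at ωB97M-V/def2-TZVP//B3LYP-D3(BJ)/def2-SVP in the gas phase.

B: Free energy?

A: With harmonic modes we have a 26.5 kcal/mol barrier in free energy (harmonic, 1 atm) above the reactant at its lowest located minimum at ωB97M-V/def2-TZVP//B3LYP-D3(BJ)/def2-SVP in the gas phase. At the other standard state it is a 26.5 kcal/mol barrier in free energy (harmonic, 1 M) above the reactant at its lowest located minimum at ωB97M-V/def2-TZVP//B3LYP-D3(BJ)/def2-SVP in the gas phase.

B: And the low modes?

A: Going from electronic energy to free energy (low modes after Grimme, 1 atm) at B3LYP-D3(BJ)/def2-SVP in the gas phase moves the barrier, counted from the reactant at its lowest located minimum, by 0.9 kcal/mol, which counts as about the same.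

B: Same geometries, other levels?

A: Side by side, the barrier in electronic energy above the reactant at its lowest located minimum in the gas phase, always with the saddle point and the minima on both sides as optimised at B3LYP-D3(BJ)/def2-SVP, comes to 21.7 kcal/mol at B3LYP-D3(BJ)/def2-SVP, 21.9 kcal/mol at B3LYP/6-31G(d), 26.1 kcal/mol at ωB97X-D/6-311+G(d,p), 27.1 kcal/mol at ωB97X-D/def2-TZVP and 27.0 kcal/mol at ωB97M-V/def2-TZVP.

B: The shifts against the geometry's own level?

A: Going from B3LYP-D3(BJ)/def2-SVP to B3LYP/6-31G(d)//B3LYP-D3(BJ)/def2-SVP, in electronic energy in the gas phase, moves the barrier, counted from the reactant at its lowest located minimum, by 0.2 kcal/mol, which counts as about the same. Going from B3LYP-D3(BJ)/def2-SVP to ωB97X-D/6-311+G(d,p)//B3LYP-D3(BJ)/def2-SVP, in electronic energy in the gas phase, raises the barrier, counted from the reactant at its lowest located minimum, by 4.4 kcal/mol. Going from B3LYP-D3(BJ)/def2-SVP to ωB97X-D/def2-TZVP//B3LYP-D3(BJ)/def2-SVP, in electronic energy in the gas phase, raises the barrier, counted from the reactant at its lowest located minimum, by 5.4 kcal/mol.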